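I start at the reactant end, with every bond still as drawn. I have two species. One is `[F-:3]`, a bare fluoride anion. The other is `CC(C)[S@+:4](C)[CH3:1]`, a sulfonium cation. Its sulfur S4 carries three carbon groups: an isopropyl group and two methyl groups. One of those methyl carbons is C1. That is the carbon I watch.

Now the products. They are `[F:3][CH3:1]` and `CC(C)[S:4]C`. I read off the changes. F3-C1 forms. C1-S4 breaks. Nothing else in the skeleton is touched. The isopropyl group and the other methyl group stay on S4. The charges cancel: an anion and a cation go in, two neutral molecules come out.

I write down my questions and leave them open. Where on the path does the transition state lie? How high is it? Do the two bonds change in one go, or is there a pause between them? How long are F3-C1 and C1-S4 on the way up and on the way down?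

I need conventions in place to read any point. For the bonds, bond orders are Wiberg bond orders in the IAO basis. For the rest, energies are given in electronic energy at B3LYP-D3(BJ)/ma-def2-SVP (with p functions on hydrogen) in a conductor-like polarizable continuum model of acetonitrile, unless something else is named, and a barrier is counted from the complex of the two partners; the geometries were optimised in that medium too.

Now I walk the path. I stop on the reactant side of the top and look at the two contacts of C1, one to fluorine and one to sulfur. In the calculation, 26% into the stretch of the path in which the bonds change, the electronic energy at B3LYP-D3(BJ)/ma-def2-SVP (with p functions on hydrogen) in a conductor-like polarizable continuum model of acetonitrile stands at 17.7 kcal/mol above the complex of the two partners; F3-C1 is 2.14 Å long (bond order 0.17), C1-S4 is 2.11 Å long (0.75).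

Next question: where is the top? I take it directly: the transition state lies at 45% of the stretch of the path in which the bonds change. And as a verdict on its character, judged by how far the bond changes have come, the transition state is central.

I move on to the far side. Again I look at the same two distances around C1 and at the energy. The computed path says that 72% into the stretch of the path in which the bonds change, the electronic energy at B3LYP-D3(BJ)/ma-def2-SVP (with p functions on hydrogen) in a conductor-like polarizable continuum model of acetonitrile stands at 13.6 kcal/mol above the complex of the two partners; F3-C1 is 1.67 Å long (bond order 0.63), C1-S4 is 2.52 Å long (0.22).

Now the matter of one go or a pause. On that, along the path the bonds change in one stage. I can also pin each bond to its own midpoint. For the new bond, F3-C1 reaches half of its change at 55% of the stretch of the path in which the bonds change. For the old one, C1-S4 reaches half of its change at 48% of that stretch.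

That leaves the height. The path itself tops out with a 21.2 kcal/mol barrier in electronic energy above the complex of the two partners at B3LYP-D3(BJ)/ma-def2-SVP (with p functions on hydrogen) in a conductor-like polarizable continuum model of acetonitrile. A second energy evaluation on the same geometries returns a 24.9 kcal/mol barrier in electronic energy above the complex of the two partners at ωB97M-V/def2-TZVP//B3LYP-D3(BJ)/ma-def2-SVP (with p functions on hydrogen) in a conductor-like polarizable continuum model of acetonitrile.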